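I begin with the bonds, and I write the step out: `C[C:7]([CH:3]=[CH2:6])=[CH2:2].C[C:9](C)=[S:1]>>C[C:7]1=[CH:3][CH2:6][C:9](C)(C)[S:1][CH2:2]1`. C6-C9 forms. C2-S1 forms. Those are the two new bonds, one carbon-carbon and one carbon-sulfur. C7-C2 drops to a single bond. C6-C3 drops to a single bond. C9-S1 drops to a single bond. C3-C7 rises to a double bond.

Now I read the partners. The first is `[CH2:6]=[CH:3][C:7](=[CH2:2])C`, with a methyl group on C7. The second is `C[C:9](C)=[S:1]`, with two methyl groups on C9. The product is `C[C:7]1=[CH:3][CH2:6][C:9](C)(C)[S:1][CH2:2]1`, and its ring has six members, one of them sulfur. Walking round that ring from C7, I pass C3, C6, C9, S1 and C2, and then I am back at C7.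

As drawn, from left to right, this step is a hetero-Diels-Alder reaction of a diene with a thiocarbonyl compound.

That settles the atoms. The energy is still open. How high is the saddle point over the two separated molecules? Does one number answer that? Which kinds of energy move it, and in which direction? What does the step release at its end?

I fix my reference now. What follows is electronic energy at ωB97M-V/def2-TZVP on geometries from B3LYP-D3(BJ)/def2-SVP in the gas phase, with each barrier counted from the separated molecules, wherever nothing else is named. My starting figure is a barrier that comes to 15.4 kcal/mol above the separated molecules, in electronic energy at ωB97M-V/def2-TZVP//B3LYP-D3(BJ)/def2-SVP in the gas phase.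

The structure at the top of the climb stays the same from here on. Only the way of counting its energy changes. I take the kinds one at a time.

With zero-point energy I have a barrier that comes to 16.9 kcal/mol above the separated molecules, in electronic energy with zero-point energy at ωB97M-V/def2-TZVP//B3LYP-D3(BJ)/def2-SVP in the gas phase.

Enthalpy is my next stop, and there I find a barrier that comes to 16.2 kcal/mol above the separated molecules, in enthalpy at ωB97M-V/def2-TZVP//B3LYP-D3(BJ)/def2-SVP in the gas phase.

Free energy comes next, and I write down a barrier that comes to 29.5 kcal/mol above the separated molecules, in free energy (harmonic, 1 atm) at ωB97M-V/def2-TZVP//B3LYP-D3(BJ)/def2-SVP in the gas phase.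

The low modes get their own treatment now, and the step has a barrier that comes to 30.0 kcal/mol above the separated molecules, in free energy (low modes after Grimme, 1 atm) at ωB97M-V/def2-TZVP//B3LYP-D3(BJ)/def2-SVP in the gas phase.

One change remains, the standard state. The standard state of a free energy for dissolved molecules is the fixed reference concentration at which every species is counted.

I go back to harmonic modes for this change and note a barrier that comes to 27.6 kcal/mol above the separated molecules, in free energy (harmonic, 1 M) at ωB97M-V/def2-TZVP//B3LYP-D3(BJ)/def2-SVP in the gas phase.

With the low modes treated again, I note a barrier that comes to 28.1 kcal/mol above the separated molecules, in free energy (low modes after Grimme, 1 M) at ωB97M-V/def2-TZVP//B3LYP-D3(BJ)/def2-SVP in the gas phase.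

That finishes the climb. I turn to the end of the path.

The step has a reaction energy that comes to -33.2 kcal/mol between the minima at the two ends of the path, in electronic energy at B3LYP-D3(BJ)/def2-SVP in the gas phase.

It also has a reaction energy that comes to -36.0 kcal/mol between the minima at the two ends of the path, in electronic energy at ωB97M-V/def2-TZVP//B3LYP-D3(BJ)/def2-SVP in the gas phase.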